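The forecaster saw the drawn structures, the list of bonds that change, the method and the medium; it saw no energy, no distance and no bond order. The reactant is `C[C@H](C#N)[C@H](O)C=O`, and it falls apart into `C/C=C/O` and `N#CC=O`. With labels the step is `C[C@H:5]([C:3]#N)[C@H:1](O)[CH:4]=O>>C/[CH:5]=[CH:1]/O.N#[C:3][CH:4]=O`. In the reactant C5 carries a methyl group and the cyano carbon C3, while its neighbour C1 carries a hydroxyl group and the aldehyde carbon C4. C5-C3 breaks, C1-C4 breaks, and C4-C3 forms. C1-C5 rises to a double bond. The reacting atoms C3, C5, C1 and C4 form a ring of four atoms at the transition state.

The forecaster reasoned that an exchange of sigma bonds around such a closed cycle is disfavoured in the simplest orbital picture and should therefore be expensive. It thought that the cyano group could soften this by bridging two carbons, and that the hydroxyl group on C1 would help by donating toward the new double bond. The forecaster judged that cleaving two carbon-carbon bonds at once would still leave a costly climb. For the geometry, the forecaster pictured the cyano carbon roughly midway between C5 and C4. It expected the forming bond to be the longer of the two, since migrating groups were thought to behave that way. The forecaster assumed that the bond changes would be synchronous and that the energies of the two ends would differ only slightly, so the saddle point should lie about midway along the path.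

The geometry comes before the energy. The bond that opens to release the cyano carbon starts as C5-C3 at 1.47 Å at the reactant end of the path, and the optimised saddle point has C5-C3 at 2.09 Å at the transition state. The forecast of 1.95 Å for C5-C3 is 0.14 Å shorter than the calculated value and counts as a hit. On the other side of the migrating carbon, the calculation finds C4-C3 at 1.73 Å, on the way to C4-C3 at 1.47 Å at the product end of the path. For this distance, the blind forecast of 2.10 Å for C4-C3 at the transition state is 0.37 Å longer than the calculated value. The remaining bond of the ring that opens appears as C1-C4 at 1.68 Å.

How high does this structure lie? A convention is needed here: barriers are counted from the minimum at the reactant end of the path; unless something else is named they are given in electronic energy, in the gas phase, at M06-2X/def2-TZVP//B3LYP-D3(BJ)/def2-SVP. The climb to the four-membered ring is a barrier in electronic energy above the minimum at the reactant end of the path at M06-2X/def2-TZVP//B3LYP-D3(BJ)/def2-SVP in the gas phase that comes to 79.0 kcal/mol. The blind forecast of 55.0 kcal/mol for the barrier in electronic energy above the minimum at the reactant end of the path at M06-2X/def2-TZVP//B3LYP-D3(BJ)/def2-SVP in the gas phase lies 24.0 kcal/mol under the calculated value. The two ends of the path are separated by a reaction energy of 30.0 kcal/mol in electronic energy between the minima at the two ends of the path at M06-2X/def2-TZVP//B3LYP-D3(BJ)/def2-SVP in the gas phase. At this level, the two ends lie further apart in energy than the forecaster assumed.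

What remains is the place of the saddle point along the path, and that is read from bond orders; by bond order is meant the Wiberg bond order in the IAO basis, by charge the IAO charge, at B3LYP-D3(BJ)/def2-SVP. Bond by bond, C5-C3 stands at 72% of its change in bond order at the transition state, C4-C3 stands at 64% of its change in bond order, and C1-C4 stands at 27% of its change in bond order. In the computed sequence, along the path C1-C4 lags behind C5-C3. The bond changes are thus less synchronous than the forecaster assumed. Over the set, the three forming and breaking bonds have made 54% of their change in bond order on average at the transition state. On the position itself, the blind forecast that the transition state would be central holds: this is a central transition state.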